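Two ring sulfones are compared, `C[C@H:9]1[CH:4]=[C:7](c2ccco2)[CH2:3][S:6]1(=O)=O` and `C[C@H:9]1[CH:4]=[C:7](C2CCC2)[CH2:3][S:6]1(=O)=O`. Each is a five-membered ring. In both, S6 carries two oxygens and is bonded to C3 and C9, C9 carries a methyl group, and C4 and C7 share the ring's double bond. The one difference is the group on C7: a 2-furyl ring in one member, a cyclobutyl ring in the other. The reaction, drawn for the 2-furyl member, is `C[C@H:9]1[CH:4]=[C:7](c2ccco2)[CH2:3][S:6]1(=O)=O>>C/[CH:9]=[CH:4]/[C:7](c1ccco1)=[CH2:3].O=[S:6]=O`. C9-S6 and C3-S6 break and sulfur dioxide leaves. C4-C7 drops to a single bond, while C7-C3 and C9-C4 each rise to a double bond. The varied group thus sits on an inner carbon of the new diene, next to C3, which gives up its bond to S6.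

From the structures one would expect the pi system to spread over C9, C4, C7 and C3 on the way to the transition state. The forecaster reasoned that a group on C7 able to share in that growing system should help the transition state more than the reactant. It expected the flat 2-furyl ring to overlap with the developing diene, while the saturated cyclobutyl ring would do little for delocalization. The forecaster judged that this extra gain should stay limited, since the furyl ring would already conjugate with the ring double bond in the reactant. The forecaster expected the 2-furyl member to have the lower barrier, and it guessed a size for the gap as well.

What follows is electronic energy at ωB97M-V/def2-TZVP on geometries from B3LYP-D3(BJ)/def2-SVP in the gas phase wherever nothing else is named, with each barrier counted from the reactant at its lowest located minimum. The blind forecast that the 2-furyl member would have the lower barrier holds: the barrier in electronic energy above the reactant at its lowest located minimum at ωB97M-V/def2-TZVP//B3LYP-D3(BJ)/def2-SVP in the gas phase for the 2-furyl member, 33.3 kcal/mol, is lower than that for the cyclobutyl member, 34.5 kcal/mol. As for the size of the difference, the blind forecast of 1.5 kcal/mol for the gap by which the 2-furyl member would lie below the other, both barriers taken in electronic energy above the reactant at its lowest located minimum at ωB97M-V/def2-TZVP//B3LYP-D3(BJ)/def2-SVP in the gas phase, came out 0.3 kcal/mol too large, which counts as a hit. In the calculation, the barrier in electronic energy above the reactant at its lowest located minimum at ωB97M-V/def2-TZVP//B3LYP-D3(BJ)/def2-SVP in the gas phase of the 2-furyl member lies 1.2 kcal/mol below that of the cyclobutyl member.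

The group sits on C7, which is bonded to C3. The bond to ask about next is C3-S6. By bond order is meant the Wiberg bond order in the IAO basis, at B3LYP-D3(BJ)/def2-SVP. The share of its change in bond order that C3-S6 has made at the transition state of the 2-furyl member, 35%, is smaller than that at the transition state of the cyclobutyl member, 43%. Each member's two carbon-sulfur bonds can then be set against one another: at the transition state of the 2-furyl member, C3-S6 is less advanced than C9-S6, and C9-S6 is further along than C3-S6 at the transition state of the cyclobutyl member. The two members are about the same in the mean share of their change in bond order that the two breaking bonds have made and the share of its change in bond order that C9-S6 has made, all at the transition state. The synchronicity says how evenly the two breaking bonds change: the synchronicity at the transition state of the cyclobutyl member, 0.80, is larger than that at the transition state of the 2-furyl member, 0.70. The transition state is central in both members. At the end of the step, the reaction energy in electronic energy between the separate, relaxed molecules of the two sides at ωB97M-V/def2-TZVP//B3LYP-D3(BJ)/def2-SVP in the gas phase for the cyclobutyl member, 18.8 kcal/mol, is lower than that for the 2-furyl member, 20.1 kcal/mol. Last, the barrier in electronic energy above the reactant at its lowest located minimum at B3LYP-D3(BJ)/def2-SVP in the gas phase for the cyclobutyl member, 19.7 kcal/mol, and that for the 2-furyl member, 19.6 kcal/mol, are about the same.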